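Let us start with what stands on the board. The reactant is a six-membered lactone, `O=[C:6]1[CH2:3][CH:8]=[CH:7][C@H:4](C(F)(F)F)[O:9]1`, and we walk round its ring. The ring oxygen O9 is joined to the carbonyl carbon C6 on one side and to C4 on the other side. C4 carries the trifluoromethyl group and one hydrogen. C3 is a methylene carbon, and it sits between C6 and the alkene carbon C8. C8 and C7 share the ring's double bond, and C7 is joined to C4.

What has to happen for carbon dioxide to leave? C3-C6 breaks and C4-O9 breaks. C6 and O9 go off as `O=C=O`, and C6-O9 rises to a double bond. In the four carbons that remain, C3-C8 rises to a double bond, C7-C4 rises to a double bond, and C8-C7 drops to a single bond. We end with a diene that bears the trifluoromethyl group at one terminus.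

Here is the fork. The same bonds change on both branches, and the two go by the geometry of the new double bond at C7-C4. The E-alkene path gives `C=C/C=C/C(F)(F)F`. The Z-alkene path gives `C=C/C=C\C(F)(F)F`, drawn from `O=C1CC=C[C@@H](C(F)(F)F)O1`. This lactone is the mirror image of the one we first drew, but either enantiomer can take either path.

Before we look at any energy, we retell what a forecaster made of the drawings alone. The forecaster reasoned that the two drawn reactants are mirror images and should have the same energy. The forecaster pictured C4 flattening as its bond to oxygen goes, so that the trifluoromethyl group would swing either outward or inward. It reasoned that outward would lead to the E-alkene and that inward would lead to the Z-alkene. The forecaster thought that the inward position would bring the group close to the emerging diene frame and, mistakenly, to the hydrogen on C8, which points away as the ring opens; the hydrogen that an inward group faces is on C3. The forecaster expected that the E-alkene path would have the lower barrier, and it guessed a definite gap between the two.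

For the energies we fix our convention once: the level is ωB97M-V/def2-TZVP//B3LYP-D3(BJ)/def2-SVP in the gas phase and the energies are given in electronic energy, unless something else is named; a barrier is counted from the reactant at its lowest located minimum. On which branch comes in below the other: the blind forecast that the E-alkene path would have the lower barrier holds: the barrier in electronic energy above the reactant at its lowest located minimum at ωB97M-V/def2-TZVP//B3LYP-D3(BJ)/def2-SVP in the gas phase on the E-alkene path, 49.7 kcal/mol, is lower than that on the Z-alkene path, 57.4 kcal/mol. Now we turn to the distance between the two barriers, where the barrier in electronic energy above the reactant at its lowest located minimum at ωB97M-V/def2-TZVP//B3LYP-D3(BJ)/def2-SVP in the gas phase of the Z-alkene path lies 7.7 kcal/mol above that of the E-alkene path. The blind forecast of 3.0 kcal/mol for the gap by which the E-alkene path would lie below the other, both barriers taken in electronic energy above the reactant at its lowest located minimum at ωB97M-V/def2-TZVP//B3LYP-D3(BJ)/def2-SVP in the gas phase, came out 4.7 kcal/mol too small. Among the branches on our board, the E-alkene path is favoured over the Z-alkene path, of the paths computed.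

What about the two product sides? There the reaction energy in electronic energy between the separate, relaxed molecules of the two sides at ωB97M-V/def2-TZVP//B3LYP-D3(BJ)/def2-SVP in the gas phase on the E-alkene path, 0.6 kcal/mol, is lower than that on the Z-alkene path, 3.4 kcal/mol.

Next we ask how the two saddle points look, and for that we need a yardstick: the bond orders are of Wiberg's kind, in the IAO basis, at B3LYP-D3(BJ)/def2-SVP. As to where they stand along the way, the transition state is central in both paths. Of the two breaking bonds, at the E-alkene transition state, C3-C6 is less advanced than C4-O9. On the other branch we put the same question, and C4-O9 is further along than C3-C6 at the Z-alkene transition state. Setting the bond-order shares side by side, the two paths are about the same in the mean share of their change in bond order that the two breaking bonds have made, the share of its change in bond order that C3-C6 has made, the share of its change in bond order that C4-O9 has made and the synchronicity, all at the transition state.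

One more check remains, at the level of the geometries themselves, where the barrier in electronic energy above the reactant at its lowest located minimum at B3LYP-D3(BJ)/def2-SVP in the gas phase on the Z-alkene path, 49.4 kcal/mol, is higher than that on the E-alkene path, 43.6 kcal/mol.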